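Which bonds have to be made and which broken in `C[C:6]1=[C:3](C(F)F)[CH2:5]O[CH2:8]1>>C[c:6]1[c:3](C(F)F)[cH:5]o[cH:8]1.[H][H]`?

As drawn, from left to right, this step is a loss of dihydrogen from a five-membered ring (a 1,4-elimination across the ring).

H5-H8 forms, and it is the one new bond on the product side. H5-C5 and C8-H8 break. H5 sits on C5 and H8 on C8, and each of these two ring carbons is bound to the ring oxygen and carries one further hydrogen.

What are the molecules on the two sides? The reactant `C[C:6]1=[C:3](C(F)F)[CH2:5]O[CH2:8]1` is a dihydrofuran, a ring of oxygen, C5, C3, C6 and C8 with a double bond between C3 and C6. The products are the furan `Cc1cocc1C(F)F` and dihydrogen `[H][H]`.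

What becomes of the ring bonds between the carbons? C3-C6 drops to a single bond, while C5-C3 and C6-C8 each rise to a double bond.

What stands beside the reacting carbons? C3, bonded to C5, bears the difluoromethyl group; C6, bonded to C8, bears the methyl group.

The geometries come from B3LYP-D3(BJ)/def2-SVP and stay the same at both levels; each reaction energy is taken between the separate, relaxed molecules of the two sides; electronic energies in the gas phase are used throughout.

From B3LYP/def2-SVP to B3LYP-D3(BJ)/def2-SVP this step's reaction energy goes from 12.0 kcal/mol to 13.4 kcal/mol; the shift is +1.4 kcal/mol.

Within the class, over 210 counted steps, the median shift is +1.7 kcal/mol and eight of ten fall between +1.4 kcal/mol and +2.1 kcal/mol; this step is among those counted and lies at the lower end of that span.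

For a further step of this class, its reaction energy at B3LYP/def2-SVP plus 1.7 kcal/mol stands for the one at B3LYP-D3(BJ)/def2-SVP, allowing 0.4 kcal/mol (how far that span reaches from its median); such a margin covers the move from one level to the other and says nothing of the error left at the second.

This step by the rule: 12.0 kcal/mol plus 1.7 kcal/mol comes to 13.7 kcal/mol; the value computed at B3LYP-D3(BJ)/def2-SVP is 13.4 kcal/mol; the two values lie 0.3 kcal/mol apart, inside the margin.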